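Let us put the two reactions side by side on the board. The nitro member is drawn as `O=[N+]([O-])/[CH:4]=[CH:9]/[CH:7]=[CH2:8].N#C[C:2]#[CH:5]>>N#C[C:2]1=[CH:5][C@H:4]([N+](=O)[O-])[CH:9]=[CH:7][CH2:8]1`, and the ethyl member as `CC/[CH:4]=[CH:9]/[CH:7]=[CH2:8].N#C[C:2]#[CH:5]>>CC[C@H:4]1[CH:9]=[CH:7][CH2:8][C:2](C#N)=[CH:5]1`. We start with what sits where. The shared partner `[CH:5]#[C:2]C#N` has a triple bond C2-C5, with a cyano group on C2 and a bare hydrogen on C5. The diene has a methylene end at C8. At its other end stands C4, which carries the group we have changed: nitro in one member, ethyl in the other. The change sits directly on an atom that gains a bond.

Reading the drawings, C8-C2 forms and C4-C5 forms, so the cyano carbon goes to the methylene end and C5 goes to the substituted end. C4, C9, C7, C8, C2 and C5 close a ring of six atoms. Inside it, C7-C9 rises to a double bond, while C8-C7 and C9-C4 each drop to a single bond and C2-C5 drops to a double bond.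

Suppose we ask what one would expect from the structures alone. The forecaster reasoned that an electron-poor partner like this one would pair best with an electron-rich diene. It expected the ethyl group to make the diene slightly richer in available electrons. The forecaster expected the nitro group to pull electron density out of the diene and to leave the polarity of the pair mismatched. It reasoned that this mismatch should raise the barrier, and that the nitro group would recover part of the penalty. The forecaster concluded that the ethyl member would have the lower barrier, and it guessed a definite gap between the two.

What follows is electronic energy at ωB97M-V/def2-TZVP on geometries from B3LYP-D3(BJ)/def2-SVP in the gas phase, with each barrier counted from the separated molecules, wherever nothing else is named. On the ordering, the blind forecast that the ethyl member would have the lower barrier holds: the barrier in electronic energy above the separated molecules at ωB97M-V/def2-TZVP//B3LYP-D3(BJ)/def2-SVP in the gas phase for the nitro member, 20.4 kcal/mol, is higher than that for the ethyl member, 19.0 kcal/mol. The blind forecast of 3.0 kcal/mol for the gap by which the ethyl member would lie below the other, both barriers taken in electronic energy above the separated molecules at ωB97M-V/def2-TZVP//B3LYP-D3(BJ)/def2-SVP in the gas phase, came out 1.6 kcal/mol too large, which counts as a hit. Read from one member to the other, the barrier in electronic energy above the separated molecules at ωB97M-V/def2-TZVP//B3LYP-D3(BJ)/def2-SVP in the gas phase of the nitro member lies 1.4 kcal/mol above that of the ethyl member.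

Now we look at each transition state in turn. By bond order is meant the Wiberg bond order in the IAO basis, at B3LYP-D3(BJ)/def2-SVP. C4 carries the changed group. The bond to ask about next is C4-C5, and then C8-C2, at the bare end of the diene. How far has each come in the two members? Here the two members are about the same in the mean share of their change in bond order that the two forming bonds have made, the share of its change in bond order that C8-C2 has made and the share of its change in bond order that C4-C5 has made, all at the transition state. We ask where each saddle point stands on the path, and the transition state is early in both members. How evenly do the two new bonds change within each member? The synchronicity at the transition state of the nitro member, 0.84, is larger than that at the transition state of the ethyl member, 0.76.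

Next we go to the end of the step, the new ring as drawn. The reaction energy in electronic energy between the separate, relaxed molecules of the two sides at ωB97M-V/def2-TZVP//B3LYP-D3(BJ)/def2-SVP in the gas phase for the nitro member, -65.5 kcal/mol, is higher than that for the ethyl member, -67.3 kcal/mol. We finish with the level of the geometries, where the barrier in electronic energy above the separated molecules at B3LYP-D3(BJ)/def2-SVP in the gas phase for the nitro member, 15.0 kcal/mol, is higher than that for the ethyl member, 13.4 kcal/mol.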